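In `C[C:6]#[CH:3].COC(=O)C[S:1][OH:8]>>COC(=O)C[S@:1](/[CH:3]=[CH:6]/C)=[O:8]`, the bonds to be made are C6-H8 and C3-S1, and the bond to be broken is O8-H8.

As drawn, from left to right, this step is a syn addition of a sulfenic acid to an alkyne over five centres, giving the vinyl sulfoxide.

What are the two molecules on the left? One is propyne, `[CH:3]#[C:6]C`: C3 is its terminal carbon and bears a hydrogen, and C6 bears the methyl group. The other is the sulfenic acid `COC(=O)C[S:1][OH:8]`: S1 carries the hydroxyl group and a methylene carbon, and that methylene is joined to the carbonyl carbon of a methyl ester.

What stands on the right? One molecule, the vinyl sulfoxide `C/[CH:6]=[CH:3]/[S@:1](=[O:8])CC(=O)OC`. S1 binds C3, the methylene carbon and O8, and its bond to O8 is drawn double. C3-C6, a triple bond on the left, is a double bond on the right.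

What sits at the reacting atoms? H8 passes from O8 to C6, which also bears the methyl group, while C3 carries S1 and its own hydrogen. As drawn, the methyl group and S1 stand on opposite sides of the double bond between C3 and C6, with H8 on the side of S1. S1 is drawn as a stereocentre.

The two levels differ in how the energy is computed, not in the structures: the geometries are those of B3LYP-D3(BJ)/def2-SVP; electronic energies in the gas phase are used throughout; reaction energies are differences between the separate, relaxed molecules of the two sides.

The reaction energy of this step is -16.4 kcal/mol at B3LYP/def2-SVP, -22.7 kcal/mol at B3LYP-D3(BJ)/def2-SVP; the shift is -6.3 kcal/mol.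

For this class (339 counted steps), the shift has its median at -6.9 kcal/mol; -9.5 kcal/mol to -5.3 kcal/mol holds eight of ten; this step, one of those counted, lies inside that span.

Given a further step of the class, the estimate of the reaction energy at B3LYP-D3(BJ)/def2-SVP is the value at B3LYP/def2-SVP less 6.9 kcal/mol, give or take 2.6 kcal/mol, as far as that span reaches from the median; what the margin covers is the shift's spread among the counted steps, not the error of either level.

Worked on this step, -16.4 kcal/mol less 6.9 kcal/mol makes -23.3 kcal/mol, against -22.7 kcal/mol at B3LYP-D3(BJ)/def2-SVP; the two values lie 0.6 kcal/mol apart, inside the margin; taken over unchanged, the value at B3LYP/def2-SVP would lie 6.3 kcal/mol from the one at B3LYP-D3(BJ)/def2-SVP.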